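`C/[C:8]([CH3:6])=[C:4](\c1cccc(Cl)c1)[CH:3]=[O:1]`

H6-O1 is the bond to be made and H6-C6 the bond to be broken in the step `C/[C:8]([CH3:6])=[C:4](\c1cccc(Cl)c1)[CH:3]=[O:1]>>C[C:8](=[CH2:6])/[C:4](c1cccc(Cl)c1)=[CH:3]\[OH:1]`. As drawn, from left to right, this step is a [1,5] sigmatropic shift of hydrogen from a methyl group, cis to the carbonyl group, to the oxygen of an enone or enal, giving a dienol. Reading across the arrow, C6 begins as a methyl carbon attached to C8 and ends as a methylene end, while O1 begins as the carbonyl oxygen and ends bearing H6. Along the chain of C6, C8, C4, C3 and O1, the drawn bonds alternate: C6-C8 rises to a double bond, C8-C4 drops to a single bond, C4-C3 rises to a double bond and C3-O1 drops to a single bond. The chlorinated aryl ring stands on C4 on both sides of the arrow.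

The saddle point and the minima on both sides were optimised at B3LYP-D3(BJ)/def2-SVP in the gas phase, and each further level discussed here is a single point on those geometries. How high is the barrier at the level of the geometry? What do the other levels give for this one saddle point, and how far do their numbers differ?

Here barriers are counted from the reactant at its lowest located minimum; unless something else is named they are given in electronic energy, in the gas phase, at B3LYP-D3(BJ)/def2-SVP. On that convention, the calculation places the saddle point at a barrier of 25.5 kcal/mol above the reactant at its lowest located minimum, in electronic energy at B3LYP-D3(BJ)/def2-SVP in the gas phase. With the dispersion term removed, this saddle point has a barrier of 25.7 kcal/mol above the reactant at its lowest located minimum, in electronic energy at B3LYP/def2-SVP//B3LYP-D3(BJ)/def2-SVP in the gas phase. With the dispersion term restored and the basis set changed, the step has a barrier of 26.7 kcal/mol above the reactant at its lowest located minimum, in electronic energy at B3LYP-D3(BJ)/def2-TZVP//B3LYP-D3(BJ)/def2-SVP in the gas phase. A different functional on that basis set yields a barrier of 28.1 kcal/mol above the reactant at its lowest located minimum, in electronic energy at M06-2X/def2-TZVP//B3LYP-D3(BJ)/def2-SVP in the gas phase. The remaining level, which pairs another functional with the basis set of the geometry, comes to a barrier of 27.8 kcal/mol above the reactant at its lowest located minimum, in electronic energy at ωB97X-D/def2-SVP//B3LYP-D3(BJ)/def2-SVP in the gas phase.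

What separates the two ends of the step, the reactant with H6 on C6 and the product with the former H6 on O1? The calculation finds an 8.0 kcal/mol reaction energy between the reactant and the product, each at its lowest located minimum, in electronic energy at B3LYP-D3(BJ)/def2-SVP in the gas phase. Next come an 8.3 kcal/mol reaction energy between the reactant and the product, each at its lowest located minimum, in electronic energy at B3LYP/def2-SVP//B3LYP-D3(BJ)/def2-SVP in the gas phase and a 7.2 kcal/mol reaction energy between the reactant and the product, each at its lowest located minimum, in electronic energy at B3LYP-D3(BJ)/def2-TZVP//B3LYP-D3(BJ)/def2-SVP in the gas phase. The remaining two levels give a 5.0 kcal/mol reaction energy between the reactant and the product, each at its lowest located minimum, in electronic energy at M06-2X/def2-TZVP//B3LYP-D3(BJ)/def2-SVP in the gas phase and an 8.4 kcal/mol reaction energy between the reactant and the product, each at its lowest located minimum, in electronic energy at ωB97X-D/def2-SVP//B3LYP-D3(BJ)/def2-SVP in the gas phase.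

How far, then, does each barrier stand from that of the geometry's own level? At B3LYP-D3(BJ)/def2-SVP, in electronic energy, the D3(BJ) dispersion term moves the barrier, counted from the reactant at its lowest located minimum, by 0.2 kcal/mol, which counts as about the same. For the three other levels in turn, set against B3LYP-D3(BJ)/def2-SVP, B3LYP-D3(BJ)/def2-TZVP//B3LYP-D3(BJ)/def2-SVP raises the barrier, counted from the reactant at its lowest located minimum, by 1.2 kcal/mol, both in electronic energy in the gas phase. Next, set against B3LYP-D3(BJ)/def2-SVP, M06-2X/def2-TZVP//B3LYP-D3(BJ)/def2-SVP raises the barrier, counted from the reactant at its lowest located minimum, by 2.6 kcal/mol, both in electronic energy in the gas phase. Finally, set against B3LYP-D3(BJ)/def2-SVP, ωB97X-D/def2-SVP//B3LYP-D3(BJ)/def2-SVP raises the barrier, counted from the reactant at its lowest located minimum, by 2.3 kcal/mol, both in electronic energy in the gas phase.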